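What sits on the reacting atoms of the lactam `[CH3:2][C@H:1]1CC(=O)[NH:7]1`? You find C1 as a ring carbon that bears the methyl group, with C2 as its carbon, and the hydrogen H1. C1 is a stereocentre as drawn. Its ring neighbours are a methylene group and N7, the ring nitrogen, which bears one hydrogen and is joined on its other side to the carbonyl carbon. The step as drawn is `O=C1C[C@H:1]([CH3:2])[NH:7]1>>O=C1C[C-:1]=[NH+:7]1.[CH4:2]`. In this step, as in every member of its class, a carbon-hydrogen bond forms, a carbon-carbon bond breaks, a carbon-hydrogen bond breaks and a carbon-nitrogen single bond becomes a double bond; the members are steps that start from one molecule, all from two public data sets and recomputed here. In the steps of one class the same bonds change and the same ones share an atom; the members have at most 10 non-hydrogen atoms.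

Which bonds are these in your molecule? C1-H1 breaks, C2-C1 breaks, and C2-H1 forms. H1 thus ends up on the methyl carbon, and you get methane, `[CH4:2]`. C1-N7 rises to a double bond. And what is new in the other product, `O=C1C[C-:1]=[NH+:7]1`? Now C1 bears a formal negative charge and a double bond to N7, and N7 bears a formal positive charge. Where do you find a ring of reacting atoms? At the saddle point: C1, C2 and H1 form a ring of three there, and N7 lies outside it.

The geometries come from B3LYP-D3(BJ)/def2-SVP; the barriers, electronic energies in the gas phase, count from the minimum at the reactant end of the path. From B3LYP-D3(BJ)/def2-SVP to ωB97M-V/def2-TZVP this step's barrier goes from 86.7 kcal/mol to 91.1 kcal/mol: by +4.4 kcal/mol. In its class, 94 steps computed alike, the same change comes to +5.3 kcal/mol in the median and to between +0.8 kcal/mol and +9.3 kcal/mol in eight of ten: this step lies inside that span. An estimate for a next step of the class computed alike: its barrier at B3LYP-D3(BJ)/def2-SVP and the class's median on top, 4.5 kcal/mol either way, for the barrier at ωB97M-V/def2-TZVP; eight of ten or more of the counted steps bear that out. This step's own two misses: 4.4 kcal/mol with nothing added, 0.9 kcal/mol with the median added (92.0 kcal/mol against 91.1 kcal/mol); the second is within the allowance. This step is one of the 94 steps counted.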